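`N[C:4](O)=[N+:1]=[CH-:3].C[CH2:8]C`

Which bonds have to be made and broken among C3, C4, C8 and H8 in `N[C:4](O)=[N+:1]=[CH-:3].C[CH2:8]C>>C[CH:8](C)/[CH:3]=[N:1]\[CH:4](N)O`? A class here gathers steps in which the same bonds change; in this step a carbon-carbon bond forms, a carbon-hydrogen bond forms, a carbon-hydrogen bond breaks and a carbon-nitrogen double bond becomes a single bond; its fellow members are steps that start from two molecules, from a public data set, recomputed here. The class takes in which changing bonds share an atom and leaves out all else in a structure; in size the members go up to 10 non-hydrogen atoms.

What are the two molecules? The first, `[CH-:3]=[N+:1]=[C:4](N)O`, is an open chain of three atoms, with N1 at its centre, double-bonded to C3 on one side and to C4 on the other. N1 carries a formal positive charge. C3 carries a formal negative charge and one hydrogen. C4 carries an amino group and a hydroxyl group. The second molecule, `C[CH2:8]C`, is propane. Its reacting atom is the central carbon, C8, which bears two methyl groups, H8 and one further hydrogen.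

Which atoms do the changing bonds join? The two ends of the chain take different partners. At C3, the new bond C8-C3 forms, to the central carbon of propane. At C4, the new bond C4-H8 forms, while C8-H8 breaks. C4-N1 drops to a single bond.

What is new in the product, `C[CH:8](C)/[CH:3]=[N:1]\[CH:4](N)O`? C3 now bears an isopropyl group, attached through C8, and neither N1 nor C3 carries a formal charge. C4 now bears the former H8 beside its amino and hydroxyl groups.

Both barriers count from the separated molecules, at B3LYP-D3(BJ)/def2-SVP in the gas phase, with geometries and harmonic frequencies of that level; in this class two molecules meet at the saddle point. Vibrations keep half a quantum each even at absolute zero: the zero-point energy; its change on the way to the saddle point goes into the barrier. This step's barrier goes from 37.1 kcal/mol in electronic energy to 35.7 kcal/mol with zero-point energy: by -1.4 kcal/mol. -0.9 kcal/mol is the median correction over 64 of the class's steps, and -1.6 kcal/mol to -0.2 kcal/mol holds four in five of them; the step told here lies inside that range. Taking 0.9 kcal/mol off the electronic barrier of each of these steps gave the one with zero-point energy to within 0.7 kcal/mol in at least four cases in five: the margin to keep. Applied here the rule yields 36.2 kcal/mol, the calculation 35.7 kcal/mol; that leaves 0.5 kcal/mol, which is inside the margin.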